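`C[C:2]1(C)[O:8][CH:3]=[C:9]1C#N>>C[C:2](C)=[C:9](C#N)[CH:3]=[O:8]`

`CCC(=O)[C:9]1=[CH:3][O:8][C:2]1(C)C>>CCC(=O)[C:9]([CH:3]=[O:8])=[C:2](C)C`

The two reactions shown share their class: either one, taken from left to right as drawn, is a four-electron ring opening of a 2H-oxete.

Both reactions share one core and one set of bond changes. On the left-hand side of each stands a four-membered ring of three carbons and one oxygen. In ring order the atoms are C2, carrying two methyl groups, then O8, then C3, carrying one hydrogen, then C9, and C3 and C9 are joined by a double bond. On the right-hand side of each stands an open chain with an aldehyde end at C3 and a carbon-carbon double bond between C9 and C2. The O8-C2 bond breaks, and the ring is gone with it. No pair of atoms becomes newly bonded. O8-C3 rises to a double bond, C9-C2 rises to a double bond, and C3-C9 drops to a single bond. The one group that is changed sits on C9: a cyano group in the cyano member, a propanoyl group in the propanoyl member. On both sides of each reaction that group is attached directly to C9, through its own carbon, so it stands on an atom whose bonds change. On the left-hand side C9 is a ring atom, and on the right-hand side it is the chain carbon bonded to both C2 and C3.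

One definition serves both members: right-hand side less left-hand side, taken between the reactant and the product, each at its lowest located minimum; only the level changes; the reaction energies stay electronic and in the gas phase; lower means further towards the negative; at 1.0 kcal/mol or less apart, two reaction energies are too close to call; reactants and products keep the structures optimised at B3LYP-D3(BJ)/def2-SVP, at whichever level their energy is computed.

At B3LYP/def2-SVP the reaction energy of the cyano member is -21.4 kcal/mol and that of the propanoyl member -15.0 kcal/mol: the cyano member is lower in reaction energy by 6.4 kcal/mol.

Taken at B3LYP-D3(BJ)/def2-SVP, the reaction energy is -22.1 kcal/mol in the cyano member's case and -16.0 kcal/mol in the propanoyl member's; the two differ by 6.1 kcal/mol, with the cyano member the lower.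

The difference, the propanoyl member's reaction energy less the cyano member's, is itself a reaction energy: that of a formal exchange, the propanoyl member's reaction run forwards and the cyano member's run backwards.

On going from B3LYP/def2-SVP to B3LYP-D3(BJ)/def2-SVP the reaction energy of the cyano member shifts by -0.7 kcal/mol, the one of the propanoyl member by -1.0 kcal/mol: the difference goes from +6.4 kcal/mol to +6.1 kcal/mol, a change of 0.3 kcal/mol.

From 264 reactions of this class 368 pairs were formed and counted: by size, reaction energies shift by 0.6 kcal/mol in the median and differences change by 0.3 kcal/mol; eight in ten differences change by no more than 0.6 kcal/mol; for the 310 pairs that can be ranked at B3LYP/def2-SVP, the ranking at B3LYP-D3(BJ)/def2-SVP is the same in 297, reversed in none and too close to call in 13; this pair is part of that count.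

For one more pair from the class, carry the difference at B3LYP/def2-SVP over unchanged; eight times out of ten the difference at B3LYP-D3(BJ)/def2-SVP lies within 0.6 kcal/mol of that; the lower member stays the lower in 297 of 310 pairs that can be ranked; single reaction energies are shifted at least twice as much, 0.6 kcal/mol against 0.3 kcal/mol in the median; the counts compare one setting with the other and give no verdict on either level.

This pair: a change of 0.3 kcal/mol in the difference, within the 0.6 kcal/mol that covers eight pairs in ten; the cyano member stays the lower member, at B3LYP/def2-SVP and at B3LYP-D3(BJ)/def2-SVP.

How often such an estimate holds was counted on some computed cases of the class; for further cases it may hold less often.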